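I start from the drawing: `C[C:2](=O)[O:7]/[CH:9]=[CH:1]\[CH:4]=[N:6]\c1ccc([N+](=O)[O-])cc1>>C[C:2](=O)[N:6](c1ccc([N+](=O)[O-])cc1)/[CH:4]=[CH:1]\[CH:9]=[O:7]`.

At first sight the forecaster thought that the acetyl carbon C2 would travel from O7 to N6 across the bridge of C9, C1 and C4. The step drawn here, read from left to right, is a 1,5-shift of an acyl group from oxygen to nitrogen.

I go through the atoms one at a time. C2 carries a methyl group and a carbonyl oxygen, and it is bonded to O7. O7 sits on C9. C9 is joined to C1, and C1 is joined to C4. C4 is joined to N6 by a double bond, and N6 bears the para-nitrophenyl ring. Now the changes. N6-C2 forms. O7-C2 breaks. C4-C1 rises to a double bond, and C9-O7 rises to a double bond. N6-C4 drops to a single bond, and C1-C9 drops to a single bond. On the right of the arrow, N6 carries the acetyl group, the ring and C4, and O7 is a carbonyl oxygen on C9. I commit to that reading and move on.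

Next comes the forecast, made from these structures alone. The forecaster pictured N6 approaching C2 while O7 departed. It expected both partial bonds to be present at the saddle point. The forecaster judged N6 a poor nucleophile. It reasoned that the para-nitrophenyl ring would drain electron density from this imine nitrogen. The attack on C2 should therefore cost a good deal. The forecaster argued that O7 would be an excellent leaving group. It reasoned that the breaking bond would leave a conjugated carbonyl at C9. The forecaster assumed that the cyclic arrangement would cost little. It expected no solvent to support the polarised carbon at C2.

Then the lengths. The forecaster reasoned that a weak nucleophile would need the new bond to advance before the old one yielded. N6-C2 should then be well formed, and O7-C2 should be stretched. The forecaster judged the two partial bonds comparable in extent. It concluded that the transition state would be central.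

That is the whole forecast. Now the calculation, one item at a time.

Barriers are counted from the reactant at its lowest located minimum; unless something else is named they are given in electronic energy, in the gas phase, at B3LYP-D3(BJ)/def2-TZVP//B3LYP-D3(BJ)/def2-SVP. How high is the step? The calculation gives a barrier of 16.4 kcal/mol in electronic energy above the reactant at its lowest located minimum at B3LYP-D3(BJ)/def2-TZVP//B3LYP-D3(BJ)/def2-SVP in the gas phase. The blind forecast of 30.0 kcal/mol for the barrier in electronic energy above the reactant at its lowest located minimum at B3LYP-D3(BJ)/def2-TZVP//B3LYP-D3(BJ)/def2-SVP in the gas phase lies 13.6 kcal/mol over the calculated value.

Now the balance between the two sides. It comes to a reaction energy of -0.1 kcal/mol in electronic energy between the separate, relaxed molecules of the two sides at B3LYP-D3(BJ)/def2-TZVP//B3LYP-D3(BJ)/def2-SVP in the gas phase.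

I want to be sure of the saddle point itself. The optimised structure has a single imaginary frequency of 350i cm-1.

I take the bond that forms. The computed geometry has N6-C2 at 1.84 Å at the transition state. The forecast of 1.85 Å for N6-C2 is 0.01 Å longer than the calculated value and counts as a hit. The path ends with N6-C2 at 1.45 Å at the product end of the path.

I take the bond that breaks. It starts from O7-C2 at 1.39 Å at the reactant end of the path. Next comes O7-C2 at 1.64 Å at the transition state. The forecast of 1.75 Å for O7-C2 is 0.11 Å longer than the calculated value and counts as a hit.

Lengths are settled. I turn to bond orders and charges. The bond orders are of Wiberg's kind, in the IAO basis and the charges are IAO charges, at B3LYP-D3(BJ)/def2-SVP. The two bonds at C2 show an N6-C2 bond order of 0.47 at the transition state and an O7-C2 bond order of 0.58. Along the bridge I find a C4-C1 bond order of 1.30 and an N6-C4 bond order of 1.55. The other end of the bridge shows a C1-C9 bond order of 1.47 and a C9-O7 bond order of 1.34.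

Now the atoms, each from one end of the path to the saddle point. N6 goes from a charge of -0.27 e on N6 at the reactant end of the path to a charge of -0.19 e on N6 at the transition state. O7 goes from a charge of -0.32 e on O7 at the reactant end of the path to a charge of -0.35 e on O7 at the transition state. C2 goes from a charge of 0.54 e on C2 at the reactant end of the path to a charge of 0.51 e on C2 at the transition state.

What moves in the imaginary mode? Of the stretching of the two forming and breaking bonds in the imaginary mode, N6-C2 makes up 59%. Of the stretching of the two forming and breaking bonds in the imaginary mode, O7-C2 makes up 41%.

One question remains. How far have the two bonds come? N6-C2 stands at 48% of its change in bond order at the transition state. O7-C2 stands at 40% of its change in bond order. On average the two forming and breaking bonds stand at 44% of their change in bond order. The blind forecast that the transition state would be central holds: the saddle point is central.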